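A: Two bonds have to break in `CC[C@@H]1[C@@H](C)[C@:3]2(C)[N:6]=[CH:1][C@H:7]1[N:4]=[N:2]2>>CC[C@@H]1[C@@H](C)[C:3](C)=[N:6][CH:1]=[CH:7]1.[N:4]#[N:2]`: C3-N2 and N4-C7. No new bond forms between atoms that start apart.

B: Which atoms do those two bonds join in the reactant?

A: In `CC[C@@H]1[C@@H](C)[C@:3]2(C)[N:6]=[CH:1][C@H:7]1[N:4]=[N:2]2` the bridgeheads of a bicyclic cage are C3 and C7, and three bridges of two atoms each join them. One bridge is N2 and N4, linked by a double bond. Another is N6 and C1, also linked by a double bond. The third is two saturated carbons: the one bonded to C7 bears an ethyl group, and the one bonded to C3 bears a methyl group. C3 carries a methyl group of its own.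

B: So both breaking bonds end on the nitrogen bridge?

A: Yes. C3-N2 ties it to one bridgehead and N4-C7 ties it to the other, and breaking them sets that bridge free.

B: Then C3 and C7 each have a bond to make good. Where does the bonding go?

A: Walk round the ring C3, N2, N4, C7, C1, N6. As drawn, its bonds run single, double, single, single, double, single, and every one of them changes. C3-N6 rises to a double bond. C7-C1 rises to a double bond. C1-N6 drops to a single bond. N2-N4 rises to a triple bond.

B: What remains once the nitrogen bridge has gone?

A: A single ring of six atoms: C3, N6, C1, C7 and the two saturated carbons, which keep their ethyl and methyl groups. That is `CC[C@@H]1[C@@H](C)[C:3](C)=[N:6][CH:1]=[CH:7]1`, and the freed bridge is dinitrogen, `N#N`.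

B: How high is the saddle point on the way from the cage to those two products?

A: Energies are electronic, at B3LYP-D3(BJ)/def2-SVP; the barrier is counted from the minimum at the reactant end of the path; each number in a solvent rests on single points at the gas-phase geometries and is set against the gas phase; 0.5 kcal/mol or less counts as about the same. For the breaking of C3-N2 and N4-C7, the calculation finds a barrier of 7.2 kcal/mol in the gas phase.

B: Acetonitrile raises the barrier by 1.8 kcal/mol in the conductor-like model and raises it by 2.2 kcal/mol in SMD.

A: Toluene raises the barrier by 1.0 kcal/mol in the conductor-like model and raises it by 1.0 kcal/mol in SMD.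

B: Acetonitrile leaves the barrier 0.8 kcal/mol above where toluene leaves it, both in the conductor-like model.

A: Charges are IAO charges.

B: The labelled atoms are the bridgeheads C3 and C7, N2 and N4 of the nitrogen bridge, and N6 and C1 of the other unsaturated bridge; at them C3-N2 and N4-C7 break, and C3-N6, N2-N4, C7-C1 and C1-N6 change their bond order.

A: At the transition state the labelled atoms bear about as much charge, signs aside, as at the reactant end of the path.

B: Of every 100 steps computed alike whose labelled atoms bear about as much charge, signs aside, at the transition state, acetonitrile in the conductor-like model lowers the barrier in 54, leaves it about the same in 33 and raises it in 13: this step is one of the 13 with the higher barrier; in SMD acetonitrile raises this step's barrier.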